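`CO[C:2](=[CH2:9])[O:7][CH2:1][C:3](C(=O)N(C)C)=[CH2:4]>>CO[C:2]([CH2:9][CH2:4][C:3](C(=O)N(C)C)=[CH2:1])=[O:7]`

`CO[C:2]([O:7][CH2:1][C:3](Br)=[CH2:4])=[CH2:9]>>CO[C:2](=[O:7])[CH2:9][CH2:4][C:3](Br)=[CH2:1]`

Taken from left to right as drawn, the one reaction is a Claisen-type [3,3]-sigmatropic rearrangement of an allyl vinyl or allyl aryl ether, sulfide or amine and so is the other.

The single change between the two structures is the group on C3: a dimethylcarbamoyl group in the dimethylcarbamoyl member, a bromine atom in the bromo member. On the left-hand side of each reaction stands an ether in which O7 links C2 to C1. C2 carries a methoxy group and a double bond to the methylene end C9; C1 is bonded to C3, which has a double bond to the methylene end C4. On the right-hand side stands a methyl ester whose carbonyl carbon C2 is joined through C9 and C4 to C3, and C3 has a double bond to the methylene end C1. The right-hand side has the new bond C9-C4, which the left-hand side lacks, and the bond O7-C1 is gone. C2-O7 rises to a double bond, and C9-C2 drops to a single bond; C1-C3 rises to a double bond, and C3-C4 drops to a single bond. On both sides of each reaction the changed group sits directly on C3, an atom whose bonds change, next to C1 and C4.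

Two reaction energies within 1.0 kcal/mol of each other are too close to call; otherwise the more negative one is named as the lower; one definition serves both members: right-hand side less left-hand side, taken between the reactant and the product, each at its lowest located minimum; the four reaction energies are electronic energies, computed at B3LYP-D3(BJ)/def2-SVP; reactants and products keep their gas-phase structures, and the solvent model is applied to these in a single-point calculation.

In the gas phase, -38.2 kcal/mol is computed as the reaction energy of the dimethylcarbamoyl member, -36.8 kcal/mol as that of the bromo member, so that the dimethylcarbamoyl member lies 1.4 kcal/mol lower.

In a conductor-like polarizable continuum model of acetonitrile the reaction energy of the dimethylcarbamoyl member is -37.9 kcal/mol and that of the bromo member -37.8 kcal/mol; neither is named as the lower, since 0.1 kcal/mol is too close to call.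

The bromo member's reaction energy less the dimethylcarbamoyl member's equals the energy of an exchange on paper, in which the bromo member's reaction runs forwards and the dimethylcarbamoyl member's backwards.

The shifts from the gas phase to the conductor-like model of acetonitrile are +0.3 kcal/mol (the dimethylcarbamoyl member) and -1.0 kcal/mol (the bromo member): the difference goes from +1.4 kcal/mol to +0.1 kcal/mol, a change of 1.3 kcal/mol.

Within the class (1,477 counted pairs from 1,515 reactions), by size, reaction energies shift by 1.1 kcal/mol in the median and differences change by 0.5 kcal/mol; eight in ten differences change by no more than 1.1 kcal/mol; ranking is possible in the gas phase for 1,083 pairs: in the conductor-like model of acetonitrile the ranking comes out the same in 952, opposite in none, too close to call in 131; this pair was itself counted.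

If a further pair from the class is to be judged, carry the difference in the gas phase over unchanged; eight times out of ten the difference in the conductor-like model of acetonitrile lies within 1.1 kcal/mol of that; the ranking is kept in 952 of 1,083 ranked pairs; one reaction energy alone shifts by 1.1 kcal/mol in the median, at least double the 0.5 kcal/mol of a difference; the accuracy of the continuum model is not what these counts test.

This pair's own difference changes by 1.3 kcal/mol between the two settings, outside the rule's 1.1 kcal/mol; the dimethylcarbamoyl member lies lower in the gas phase, while in the conductor-like model of acetonitrile no lower member can be named.

How often such an estimate holds was counted on some computed cases of the class; for further cases it may hold less often.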